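`O=[C:7]=[CH:4]Cl.Fc1cc(F)cc([CH:6]=[O:9])c1>>O=[C:7]1[C@@H:4](Cl)[C@@H:6](c2cc(F)cc(F)c2)[O:9]1`

`O=[C:7]=[CH:4]Cl.Clc1ccccc1[CH:6]=[O:9]>>O=[C:7]1[C@@H:4](Cl)[C@@H:6](c2ccccc2Cl)[O:9]1`

Each of the two reactions drawn here, read from left to right, is a [2+2] cycloaddition of a ketene with a carbonyl compound to a beta-lactone.

Common to the 3,5-difluorophenyl member and the 2-chlorophenyl member is the ketene, chloroketene, in which C7 carries the ketene oxygen and is doubly bonded to C4, and C4 bears the chlorine and one hydrogen. Common as well is the reacting part of the second molecule, an aromatic aldehyde whose formyl carbon C6 is doubly bonded to O9 and bears one hydrogen. In both reactions two bonds form, C4-C6 and C7-O9, and no bond is drawn as breaking. C4-C7 drops to a single bond, and C6-O9 drops to a single bond. The one group that is changed is the aryl group bonded directly to C6, an atom that gains a bond. In the 3,5-difluorophenyl member this ring carries two fluorine atoms, each separated by one ring carbon from the ring carbon attached to C6. In the 2-chlorophenyl member it carries one chlorine atom, on the ring carbon next to the one attached to C6. Each product contains a four-membered ring of three carbons and one oxygen. In that ring, C7 is a carbonyl carbon bonded to O9 and C4, C4 bears the chlorine, and C6 bears the aryl group.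

Which barrier is the lower is said only for gaps over 1.0 kcal/mol; a barrier means, for both members, the height above the separated molecules; both media use one set of geometries, optimised in the gas phase; all barriers here are electronic energies from one level, B3LYP-D3(BJ)/def2-SVP.

The 3,5-difluorophenyl member's barrier stands at 13.1 kcal/mol and the 2-chlorophenyl member's at 11.3 kcal/mol in the gas phase: the two lie 1.8 kcal/mol apart, and the 2-chlorophenyl member has the lower barrier.

In a conductor-like polarizable continuum model of toluene the barrier is 13.2 kcal/mol for the 3,5-difluorophenyl member and 11.5 kcal/mol for the 2-chlorophenyl member: the two lie 1.7 kcal/mol apart, and the 2-chlorophenyl member has the lower barrier.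

With the change of medium the 3,5-difluorophenyl member's barrier moves by +0.1 kcal/mol and the 2-chlorophenyl member's by +0.2 kcal/mol; the gap, the 2-chlorophenyl member's barrier less the 3,5-difluorophenyl member's, goes from -1.8 kcal/mol to -1.7 kcal/mol: a move of 0.1 kcal/mol.

Across 458 counted pairs of 356 reactions in this class, the median size of a barrier's move is 0.5 kcal/mol, that of a gap's move 0.3 kcal/mol; 0.7 kcal/mol or less is the move of eight gaps in ten; of the 335 pairs whose gap is called in the gas phase, the order in the conductor-like model of toluene is the same in 318, the reverse in none and too close to call in 17; this pair is one of those counted.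

Should a further pair of this class come up, what the gap is in the gas phase serves as the estimate in the conductor-like model of toluene, and eight of ten stay within 0.7 kcal/mol of that; a barrier by itself moves by 0.5 kcal/mol in the median, more than a gap (0.3 kcal/mol) but less than twice as far; none of these numbers says how accurate the continuum model is.

The gap of this pair moves by 0.1 kcal/mol, which lies within the 0.7 kcal/mol that covers eight cases of ten; and the order stands: the lower barrier is the 2-chlorophenyl member's in the gas phase and in the conductor-like model of toluene.

How often such an estimate holds was counted on some computed cases of the class; for further cases it may hold less often.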